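What could the forecaster see, and what stayed hidden from it? It had the drawn structures, the list of bonds that change, the level and the medium. It had no number of the calculation: no energy, no distance, no charge. So the first thing to ask is what the drawings themselves contain.

The reactant is `[CH2:9]=[CH:5][CH2:1][O:4][CH-:3][c:6]1ccc(N(C)C)cc1`. Its formal negative charge stands on C3, a carbon joined to O4 and to the ring carbon C6, and a dimethylamino group stands para to C6 on the benzene ring. On its other side O4 carries C1, which leads on to C5 and C9, with a double bond between C5 and C9. The product is `[CH2:1]=[CH:5][CH2:9][C@@H:3]([O-:4])[c:6]1ccc(N(C)C)cc1`, with the formal charge on O4, C9 bound to C3, and the double bond between C5 and C1. Read off the drawings, C9-C3 forms, C1-O4 breaks, C5-C1 rises to a double bond and C9-C5 drops to a single bond.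

As drawn, from left to right, this step is a [2,3]-Wittig rearrangement.

What can be reasoned from that alone? The forecaster reasoned that forming a carbon-carbon bond and turning a carbanion into an alkoxide should make the step strongly downhill, and that the transition state should therefore come early on the path. It argued that the para dimethylamino group would push density into the ring and leave C3 more nucleophilic. The forecaster judged that a free anion should be very reactive and that the short tether should make the cyclic geometry easy to reach. From these points the forecaster inferred a figure for the barrier. The forecaster expected C1-O4 to be stretched but not gone at the transition state, since charge arriving on O4 should ease the cleavage. It expected C9-C3 to stay long, since C3 would have only begun to engage the alkene end. The forecaster guessed a figure for each of these two lengths.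

What would test all this? The plainest test is a distance, and a distance means little until its starting point is known. For the bond that breaks, the optimised structures show a C1-O4 distance of 1.45 Å at the reactant end of the path and a C1-O4 distance of 1.74 Å at the transition state. The forecast of 1.98 Å for C1-O4 is 0.24 Å longer than the calculated value.

And the bond that forms? Its end point has to be known too, or the gap at the saddle has no scale. The calculation has a C9-C3 distance of 1.58 Å at the product end of the path and a C9-C3 distance of 2.92 Å at the transition state. On this distance, the forecast of 2.30 Å for C9-C3 is 0.62 Å shorter than the calculated value.

Distances leave a question open: how much bonding is present at those separations? That needs a definition of its own. The bond orders are of Wiberg's kind, in the IAO basis and the charges are IAO charges, at B3LYP-D3(BJ)/def2-SVP. For the two bonds that form and break, the calculation finds C9-C3 with a bond order of 0.12 at the transition state and C1-O4 with a bond order of 0.61. What of the three bonds whose order changes while no bond forms or breaks between their atoms? The computed structure carries C5-C1 with a bond order of 1.22, C9-C5 with a bond order of 1.69 and C3-C6 with a bond order of 1.32.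

A bond order says nothing about where the charge stands, so that has to be checked atom by atom, from the reactant on. The carbon with the formal charge shows C3 with a charge of -0.18 e at the reactant end of the path and C3 with a charge of -0.07 e at the transition state. The oxygen shows O4 with a charge of -0.39 e at the reactant end of the path and O4 with a charge of -0.42 e at the transition state. The carbon bound to that oxygen gives C1 with a charge of -0.04 e at the reactant end of the path and C1 with a charge of -0.16 e at the transition state. The alkene end gives C9 with a charge of -0.31 e at the reactant end of the path and C9 with a charge of -0.35 e at the transition state.

How far along the road from reactant to product does the saddle stand? C1-O4 has covered 36% of the way to its product bond order, and C9-C3 has covered 10% of the way to its product bond order. On average the two forming and breaking bonds stand at 23% of their change in bond order. As to its place on the path, the blind forecast that the transition state would be early holds: the transition state is early.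

The energies remain, and an energy is worth nothing until its terms are fixed. Unless something else is named, an energy here is a free energy (harmonic, 1 atm) at ωB97M-V/def2-TZVP on geometries from B3LYP-D3(BJ)/def2-SVP in the gas phase, and a barrier is counted from the reactant at its lowest located minimum. How far apart do the two ends of the step lie? The calculation gives a reaction energy of -23.4 kcal/mol in free energy (harmonic, 1 atm) between the separate, relaxed molecules of the two sides at ωB97M-V/def2-TZVP//B3LYP-D3(BJ)/def2-SVP in the gas phase. And how high is the pass between them? The computed answer is a barrier in free energy (harmonic, 1 atm) above the reactant at its lowest located minimum at ωB97M-V/def2-TZVP//B3LYP-D3(BJ)/def2-SVP in the gas phase that comes to 10.1 kcal/mol. The blind forecast of 12.0 kcal/mol for the barrier in free energy (harmonic, 1 atm) above the reactant at its lowest located minimum at ωB97M-V/def2-TZVP//B3LYP-D3(BJ)/def2-SVP in the gas phase lies 1.9 kcal/mol over the calculated value and counts as a hit.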